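In the reaction as drawn, `CC(C)[N:3]=[N+:4]=[N-:8].C[C:9]#[C:5]Br>>CC(C)[n:3]1[n:4][n:8][c:5](Br)[c:9]1C`, an isopropyl group sits on N3 of the azide, a methyl group sits on C9 of the alkyne, and a bromine atom sits on C5 of the alkyne. The step drawn here, read from left to right, is a 1,3-dipolar cycloaddition of an azide to an alkyne. The azide `CC(C)[N:3]=[N+:4]=[N-:8]` is a chain of three nitrogen atoms, N3, N4 and N8, drawn with two double bonds along it. N4, in the middle, carries the formal positive charge, and N8, at the free end, carries the formal negative charge. N3 is the one nitrogen with a substituent: it is bonded to the central carbon of the isopropyl group, a carbon that bears two methyl groups and one hydrogen. N4 and N8 carry no group. In the alkyne `C[C:9]#[C:5]Br`, the reacting atoms C9 and C5 are joined by the triple bond, and neither of them carries a hydrogen. The atom labels pair the two molecules in one way: N3 goes to C9, and N8 goes to C5. The new bond N3-C9 joins the nitrogen with the isopropyl group to the carbon with the methyl group. The new bond N8-C5 joins the unsubstituted end of the azide to the carbon with the bromine atom. Two bonds form in this step, and no bond breaks as drawn. N4-N8, a double bond in the drawn azide, and C9-C5, a triple bond in the drawn alkyne, both become bonds of the new ring. The product `C[c:9]1[c:5](Br)[n:8][n:4][n:3]1C(C)C` is a triazole, a ring of five atoms in the sequence N3, N4, N8, C5, C9. Each substituent stays on its atom: the isopropyl group on N3, the methyl group on C9 and the bromine atom on C5. C9 lies between N3 and C5 in the ring, so the atoms bearing the isopropyl group and the bromine atom are both neighbours of C9. The formal charges of the azide are gone from the product as drawn. Energies are electronic, at B3LYP-D3(BJ)/def2-SVP in the gas phase, counted from the complex of the two partners; how far a bond has come means the share made of its change in Wiberg bond order between the path's two ends. This step's barrier is 21.4 kcal/mol and its reaction energy -71.7 kcal/mol. The saddle point has N3-C9 at 2.22 Å (bond order 0.26) and N8-C5 at 2.21 Å (bond order 0.28). On the mean the two forming bonds have come 20% of their way at the saddle point; the 145 steps of its class computed alike show a median of 22%, eight of ten between 21% and 24%: this step lies at the lower edge of that span, within a point of its end. Up to a reaction energy of -66.6 kcal/mol, their median, these steps make up the more downhill half, with saddle points at a median of 21%; the other half at 22%: within a point of each other: in this class the two halves do not part; this step is of the more downhill half. Beside two other classes computed alike, from the most downhill on, each with its median reaction energy and the median of how far the bonds have come at its saddle points: this step's class, 145 steps: -66.6 kcal/mol, 22%; a [2+2] cycloaddition of two ketenes to a 4-alkylidene beta-lactone (the diketene type), 251 steps: -30.8 kcal/mol, 33%; a [1,7]-sigmatropic hydrogen shift, 67 steps: -3.7 kcal/mol, 49%. A next step of this step's class has 2 points to allow for around the class's median: eight of ten or more of its steps keep within that.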